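Notes to self on this cycloaddition. Start from what is drawn. The three-atom partner is `[CH:2]#[N+:7][O-:6]`: C2 carries one hydrogen and is tied to N7, which bears the formal positive charge, and O6 bears the negative one. The other partner is `CC(C)C(=O)[CH:1]=[CH2:3]`: C1 carries the ketone carbon, which in turn carries an isopropyl group, while C3 is a plain methylene end. In the product `CC(C)C(=O)[C@@H:1]1[CH:2]=[N:7][O:6][CH2:3]1` there are two new bonds. C2-C1 forms and O6-C3 forms. So the carbon end of the three-atom unit lands on the acyl-bearing carbon and the oxygen end lands on the methylene. At the saddle point the reacting atoms make a ring of five atoms, and the enone is s-trans.

Now what a forecaster who saw only the structures made of it. The forecaster reasoned that two pi bonds are swapped for two sigma bonds with nothing else broken, so the step should release a lot of energy. It expected somewhat less release than for a bare alkene, since the conjugation between ketone and double bond should be gone in the product. For the barrier, the forecaster thought that putting the oxygen end on the methylene carbon was the electronically sensible direction. It also expected the new carbon-carbon bond next to the acyl and isopropyl groups to cost something at the saddle point. The forecaster assumed that the s-trans enone would keep that penalty small and would keep its conjugation on the way up. The barrier should then sit a bit above that of an unactivated alkene.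

Convention before any energy: barriers are counted from the separated molecules; unless something else is named they are given in electronic energy, in the gas phase, at ωB97M-V/def2-TZVP//B3LYP-D3(BJ)/def2-SVP. For this saddle point the calculation finds a barrier of 11.9 kcal/mol in electronic energy above the separated molecules at ωB97M-V/def2-TZVP//B3LYP-D3(BJ)/def2-SVP in the gas phase. On the height of the climb: the blind forecast of 13.5 kcal/mol for the barrier in electronic energy above the separated molecules at ωB97M-V/def2-TZVP//B3LYP-D3(BJ)/def2-SVP in the gas phase came out 1.6 kcal/mol too high, which counts as a hit. Across to the ring product there is a reaction energy in electronic energy between the separate, relaxed molecules of the two sides at ωB97M-V/def2-TZVP//B3LYP-D3(BJ)/def2-SVP in the gas phase that comes to -46.0 kcal/mol. The blind forecast of -45.0 kcal/mol for the reaction energy in electronic energy between the separate, relaxed molecules of the two sides at ωB97M-V/def2-TZVP//B3LYP-D3(BJ)/def2-SVP in the gas phase came out 1.0 kcal/mol too high, which counts as a hit.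

The same geometries can be re-evaluated with other functionals, and then "the barrier" becomes several numbers: the barrier in electronic energy above the separated molecules in the gas phase, always with the saddle point and the minima on both sides as optimised at B3LYP-D3(BJ)/def2-SVP, comes to 8.3 kcal/mol at B3LYP-D3(BJ)/def2-SVP, 12.3 kcal/mol at B3LYP/6-31G(d), 12.3 kcal/mol at M06-2X/6-311+G(d,p), 13.4 kcal/mol at ωB97X-D/def2-TZVP and 11.9 kcal/mol at ωB97M-V/def2-TZVP. Written as shifts against the geometry's own level: in electronic energy in the gas phase, the change from B3LYP-D3(BJ)/def2-SVP to B3LYP/6-31G(d)//B3LYP-D3(BJ)/def2-SVP raises the barrier, counted from the separated molecules, by 4.0 kcal/mol. Next, in electronic energy in the gas phase, the change from B3LYP-D3(BJ)/def2-SVP to M06-2X/6-311+G(d,p)//B3LYP-D3(BJ)/def2-SVP raises the barrier, counted from the separated molecules, by 4.0 kcal/mol. And for the third, in electronic energy in the gas phase, the change from B3LYP-D3(BJ)/def2-SVP to ωB97X-D/def2-TZVP//B3LYP-D3(BJ)/def2-SVP raises the barrier, counted from the separated molecules, by 5.1 kcal/mol.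

Solvent models come at the end. For acetonitrile, going from the gas phase to a conductor-like polarizable continuum model of acetonitrile at B3LYP-D3(BJ)/def2-SVP, in electronic energy, raises the barrier, counted from the separated molecules, by 1.9 kcal/mol, whereas going from the gas phase to the SMD (solvation model based on density) continuum model of acetonitrile at B3LYP-D3(BJ)/def2-SVP, in electronic energy, moves the barrier, counted from the separated molecules, by 0.9 kcal/mol, which counts as about the same. For toluene, going from the gas phase to a conductor-like polarizable continuum model of toluene at B3LYP-D3(BJ)/def2-SVP, in electronic energy, moves the barrier, counted from the separated molecules, by 0.9 kcal/mol, which counts as about the same, and going from the gas phase to the SMD (solvation model based on density) continuum model of toluene at B3LYP-D3(BJ)/def2-SVP, in electronic energy, moves the barrier, counted from the separated molecules, by 0.7 kcal/mol, which counts as about the same.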